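Let me write the step out: `O=C1CC[N+:9](=[CH2:1])[N-:6]1.Fc1cc(F)cc([C:5]#[CH:3])c1>>O=C1CC[N:9]2[CH2:1][CH:3]=[C:5](c3cc(F)cc(F)c3)[N:6]12`.

Two bonds have to be made: C1-C3 and N6-C5. No bond breaks outright. C1-N9 drops to a single bond. C3-C5 is a triple bond on the left and a double bond on the right. Now the atoms. C1 is the methylene end, double-bonded to N9, and N9 carries the formal plus charge. N6 is bonded to N9, carries the formal minus charge and is bonded to the ring carbonyl carbon. C3 holds the alkyne hydrogen. C5 holds the difluorophenyl ring. So C1 ends up on the hydrogen-bearing carbon and N6 on the aryl-bearing one. On the right, a new five-membered ring shares the bond between the two nitrogens with the old ring.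

As drawn, from left to right, this step is a 1,3-dipolar cycloaddition of an azomethine imine to an alkyne.

I take the saddle point and the minima on both sides as optimised at B3LYP-D3(BJ)/def2-SVP. Every other level here is a single point on those structures. Two things are open. How high is the barrier at each level? How far apart do the levels put it, on this one saddle point? I keep to the setting, unless another is named: electronic energy, B3LYP-D3(BJ)/def2-SVP, the gas phase, with a barrier measured from the separated molecules.

The shifts come now. Three other levels stand on these structures. I begin with the one whose name opens like the geometry's own, then take the two with other names in turn. From B3LYP-D3(BJ)/def2-SVP to B3LYP/6-31G(d)//B3LYP-D3(BJ)/def2-SVP the barrier, counted from the separated molecules, rises by 8.6 kcal/mol; both barriers are in electronic energy in the gas phase. On to the next name: from B3LYP-D3(BJ)/def2-SVP to M06-2X/6-311+G(d,p)//B3LYP-D3(BJ)/def2-SVP the barrier, counted from the separated molecules, rises by 4.6 kcal/mol; both barriers are in electronic energy in the gas phase. And the third of the three: from B3LYP-D3(BJ)/def2-SVP to ωB97X-D/6-311+G(d,p)//B3LYP-D3(BJ)/def2-SVP the barrier, counted from the separated molecules, rises by 5.2 kcal/mol; both barriers are in electronic energy in the gas phase.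

With the shifts down, I write the barriers in the same order. The geometry's own level comes with a 2.6 kcal/mol barrier at B3LYP-D3(BJ)/def2-SVP in the gas phase, in electronic energy, above the separated molecules. Then I note an 11.2 kcal/mol barrier at B3LYP/6-31G(d)//B3LYP-D3(BJ)/def2-SVP in the gas phase, in electronic energy, above the separated molecules. Next in line stands a 7.2 kcal/mol barrier at M06-2X/6-311+G(d,p)//B3LYP-D3(BJ)/def2-SVP in the gas phase, in electronic energy, above the separated molecules. The row closes with a 7.8 kcal/mol barrier at ωB97X-D/6-311+G(d,p)//B3LYP-D3(BJ)/def2-SVP in the gas phase, in electronic energy, above the separated molecules.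

Now the reaction energies, in that order again. I start at the geometry's own level with a -60.3 kcal/mol reaction energy at B3LYP-D3(BJ)/def2-SVP in the gas phase, in electronic energy, between the separate, relaxed molecules of the two sides. Then I write down a -51.4 kcal/mol reaction energy at B3LYP/6-31G(d)//B3LYP-D3(BJ)/def2-SVP in the gas phase, in electronic energy, between the separate, relaxed molecules of the two sides. Next stands a -56.6 kcal/mol reaction energy at M06-2X/6-311+G(d,p)//B3LYP-D3(BJ)/def2-SVP in the gas phase, in electronic energy, between the separate, relaxed molecules of the two sides. I finish with a -59.2 kcal/mol reaction energy at ωB97X-D/6-311+G(d,p)//B3LYP-D3(BJ)/def2-SVP in the gas phase, in electronic energy, between the separate, relaxed molecules of the two sides.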